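`COc1ccc([C:2]2=[C:9](C#N)[C@H:6]3O[C@@H:7]2[CH:4]=[CH:8]3)cc1`

A para-methoxyphenyl group sits on C2 and a cyano group on C9, the two carbons of an alkene, and next to them stand C6 and C7, each carrying one hydrogen and linked to the other through a bridging oxygen: `COc1ccc([C:2]2=[C:9](C#N)[C@H:6]3O[C@@H:7]2[CH:4]=[CH:8]3)cc1>>COc1ccc([C:2]#[C:9]C#N)cc1.o1[cH:6][cH:8][cH:4][cH:7]1`. As drawn, from left to right, this step is a retro-Diels-Alder loss of an alkyne from a 7-oxanorbornadiene to a furan. The reactant `COc1ccc([C:2]2=[C:9](C#N)[C@@H:6]3[CH:8]=[CH:4][C@H:7]2O3)cc1` is a bicyclic ether, a six-membered carbon ring spanned by one oxygen atom. It holds two carbon-carbon double bonds: C2-C9, which carries both substituents, and C8-C4, whose carbons bear hydrogen alone. C6 and C7 are its two stereocentres, and neither product has a stereocentre. Two bonds break, C6-C9 and C7-C2, and these are the links that tie the substituted alkene unit to the oxygen-bridged part of the skeleton. No new bond joins atoms that were apart in the reactant; what is new on the product side lies in bonds already present as single or double ones. One product is the open-chain alkyne `COc1ccc([C:2]#[C:9]C#N)cc1`, in which C2-C9 is a triple bond. The other product is furan, `[cH:4]1[cH:8][cH:6]o[cH:7]1`, a five-membered ring of four carbons and the oxygen atom. In it, C6-C8 and C4-C7 are double bonds, drawn single in the reactant, and C8-C4 drops to a single bond. In this class one molecule becomes two; a single level serves throughout, B3LYP-D3(BJ)/def2-SVP in the gas phase, for geometries and harmonic frequencies too; both reaction energies are differences between the separate, relaxed molecules of the two sides, product side less reactant side; each species counts as an ideal gas at 1 atm, 298.15 K. In electronic energy the reaction energy is 13.2 kcal/mol, in free energy -3.2 kcal/mol: this step's correction comes to -16.4 kcal/mol. -14.3 kcal/mol is the entropy term by itself: splitting one molecule into two trades vibration for translation and rotation; the remaining -2.1 kcal/mol of the correction comes from zero-point energy and thermal enthalpy. Class aside, over 8,144 computed steps in which one molecule becomes two, none larger than 24 non-hydrogen atoms, -15.1 kcal/mol is the median correction, and from -17.1 kcal/mol to -13.3 kcal/mol lie four in five; without a class to go by, the estimate is the electronic reaction energy less 15.1 kcal/mol, give or take 2.0 kcal/mol. The margin is too narrow for some kinds of splitting, though, which take off about 18 kcal/mol. The 242 steps counted for this class have their median correction at -15.6 kcal/mol, and four in five of the corrections lie between -17.3 kcal/mol and -14.8 kcal/mol; the step told here stands inside that range. With the class known, take 15.6 kcal/mol off a further step's electronic reaction energy to get the one in free energy, with a margin of 1.7 kcal/mol (how far that range reaches from its median); the margins told here describe the correction's spread, not the reaction energy's accuracy. The coarser rule, worked on this step, gives -1.9 kcal/mol where the calculation has -3.2 kcal/mol: 1.3 kcal/mol apart, inside the coarser rule's margin of 2.0 kcal/mol. The class's rule, worked likewise: 13.2 kcal/mol less 15.6 kcal/mol gives -2.4 kcal/mol, 0.8 kcal/mol from the computed -3.2 kcal/mol, inside the class's margin of 1.7 kcal/mol; the nearer estimate is the class's.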